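The bonds change in a ring of six atoms that the diene `F/[CH:5]=[CH:8]/[CH:7]=[CH2:9]` and the dienophile `O=C1OCC[C:1]1=[CH2:6]` build between them: C9, C7, C8 and C5 come from the diene, C1 and C6 from the dienophile. Fluorine stands on C5, at one end of the diene, and C9, at the other end, is a methylene carbon. On the dienophile, C6 is a methylene end and C1 is a ring carbon next to the carbonyl group. Either end of the diene can meet either end of the dienophile, and this opens a fork.

In the meta pairing, drawn as `F/[CH:5]=[CH:8]/[CH:7]=[CH2:9].O=C1OCC[C:1]1=[CH2:6]>>O=C1OCC[C@:1]12[CH2:9][CH:7]=[CH:8][C@@H:5](F)[CH2:6]2`, C9-C1 and C5-C6 form. In the ortho pairing, drawn as `F/[CH:5]=[CH:8]/[CH:7]=[CH2:9].O=C1OCC[C:1]1=[CH2:6]>>O=C1OCC[C@:1]12[C@@H:5](F)[CH:8]=[CH:7][CH2:9][CH2:6]2`, C9-C6 and C5-C1 form. In both pairings C7-C8 rises to a double bond, while C9-C7, C8-C5 and C1-C6 each drop to a single bond. C1 ends as the atom shared by the old ring and the new one.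

Each pairing also goes by two names, exo and endo. In the exo paths the carbonyl group in the dienophile's ring, next to C1, points away from the diene's two inner carbons, C7 and C8; in the endo paths it points towards them. The exo meta path leads to `O=C1OCC[C@]12CC=C[C@@H](F)C2`, the exo ortho path to `O=C1OCC[C@@]12CCC=C[C@@H]2F`, the endo meta path to `O=C1OCC[C@]12CC=C[C@H](F)C2` and the endo ortho path to `O=C1OCC[C@]12CCC=C[C@@H]2F`.

By bond order is meant the Wiberg bond order in the IAO basis, by charge the IAO charge, at B3LYP-D3(BJ)/def2-SVP. Three questions now stand open. How far has each new bond come at each transition state? How high is each barrier? What sets the four transition states apart?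

The exo meta path comes first. C9-C1 has covered 27% of the way to its product bond order at the transition state of the exo meta path, and C5-C6 has covered 42% of the way to its product bond order. The exo ortho path makes C9-C6 and C5-C1: C9-C6 has covered 44% of the way to its product bond order at the transition state of the exo ortho path, and C5-C1 has covered 24% of the way to its product bond order. The endo meta path makes C9-C1 and C5-C6 again: C9-C1 has covered 26% of the way to its product bond order at the transition state of the endo meta path, and C5-C6 has covered 41% of the way to its product bond order. The endo ortho path returns to the bonds of the exo ortho path: C9-C6 has covered 44% of the way to its product bond order at the transition state of the endo ortho path, and C5-C1 has covered 23% of the way to its product bond order.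

Now the heights. Unless something else is named, an energy here is an electronic energy at ωB97M-V/def2-TZVP on geometries from B3LYP-D3(BJ)/def2-SVP in the gas phase and a barrier is counted from the separated molecules. Computed first is a barrier on the exo meta path of 17.2 kcal/mol in electronic energy above the separated molecules at ωB97M-V/def2-TZVP//B3LYP-D3(BJ)/def2-SVP in the gas phase. Next comes a barrier on the exo ortho path of 17.1 kcal/mol in electronic energy above the separated molecules at ωB97M-V/def2-TZVP//B3LYP-D3(BJ)/def2-SVP in the gas phase. Then comes a barrier on the endo meta path of 18.2 kcal/mol in electronic energy above the separated molecules at ωB97M-V/def2-TZVP//B3LYP-D3(BJ)/def2-SVP in the gas phase. The set is complete with a barrier on the endo ortho path of 18.0 kcal/mol in electronic energy above the separated molecules at ωB97M-V/def2-TZVP//B3LYP-D3(BJ)/def2-SVP in the gas phase.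

Setting the two exo paths side by side, the barrier in electronic energy above the separated molecules at ωB97M-V/def2-TZVP//B3LYP-D3(BJ)/def2-SVP in the gas phase of the exo meta path and that of the exo ortho path lie 0.1 kcal/mol apart, which counts as about the same. For this pair, the exo ortho path and the exo meta path lie too close to name a winner. Across the two names of the meta pairing, the barrier in electronic energy above the separated molecules at ωB97M-V/def2-TZVP//B3LYP-D3(BJ)/def2-SVP in the gas phase on the endo meta path, 18.2 kcal/mol, and that on the exo meta path, 17.2 kcal/mol, are about the same. Across the two names of the ortho pairing, the barrier in electronic energy above the separated molecules at ωB97M-V/def2-TZVP//B3LYP-D3(BJ)/def2-SVP in the gas phase of the endo ortho path and that of the exo ortho path lie 0.9 kcal/mol apart, which counts as about the same. Between the exo ortho and endo meta paths, the barrier in electronic energy above the separated molecules at ωB97M-V/def2-TZVP//B3LYP-D3(BJ)/def2-SVP in the gas phase on the endo meta path, 18.2 kcal/mol, is higher than that on the exo ortho path, 17.1 kcal/mol. The series as a whole shows a range of 1.1 kcal/mol between the lowest and the highest value of the barrier in electronic energy above the separated molecules at ωB97M-V/def2-TZVP//B3LYP-D3(BJ)/def2-SVP in the gas phase in the series.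

Where do the transition states differ in charge? At the fluorine-bearing carbon, in rising order of the charge on C5 at the transition state: the endo ortho path, 0.16 e, and the exo ortho path, 0.16 e, about the same; the endo meta path, 0.19 e, and the exo meta path, 0.19 e, about the same. C1 comes next. The exo paths have C1 with a charge of -0.05 e at the transition state of the exo meta path and C1 with a charge of -0.08 e at the transition state of the exo ortho path. The endo paths have C1 with a charge of -0.06 e at the transition state of the endo meta path and C1 with a charge of -0.09 e at the transition state of the endo ortho path.

And the two new bonds? In the ortho pairing, at the transition state of the exo ortho path, C5-C1 is less advanced than C9-C6, and C9-C6 is further along than C5-C1 at the transition state of the endo ortho path. C5-C6 is further along than C9-C1 at the transition state of the endo meta path. As for the place of these saddle points on their paths, the transition state is early in all four paths.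

The geometry optimisation itself gives a barrier on the exo ortho path of 9.6 kcal/mol in electronic energy above the separated molecules at B3LYP-D3(BJ)/def2-SVP in the gas phase. For the exo meta path it comes to a barrier on the exo meta path of 10.7 kcal/mol in electronic energy above the separated molecules at B3LYP-D3(BJ)/def2-SVP in the gas phase.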